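Start with what sits on the reacting atoms. In `O=[C:3]=[CH:6]C(F)(F)F`, C6 carries a trifluoromethyl group and one hydrogen, and it is double-bonded to C3, which has nothing else on it but its oxygen. In `Fc1cc(F)cc([CH:1]=[O:8])c1`, C1 carries one hydrogen and a benzene ring with two fluorines on it, and O8 is the carbonyl oxygen on that carbon. Put the two partners side by side and the drawing is `O=[C:3]=[CH:6]C(F)(F)F.Fc1cc(F)cc([CH:1]=[O:8])c1>>O=[C:3]1[C@H:6](C(F)(F)F)[C@@H:1](c2cc(F)cc(F)c2)[O:8]1`. Two new bonds are needed: C6-C1 forms and C3-O8 forms. In the same step C6-C3 drops to a single bond and C1-O8 drops to a single bond. The product has a four-membered ring of three carbons and one oxygen. As drawn, from left to right, this step is a [2+2] cycloaddition of a ketene with a carbonyl compound to a beta-lactone.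

Anyone deciding whether to try this asks two plain things. What does the climb to the saddle point cost? And from which starting point is that cost counted? The level is ωB97M-V/def2-TZVP//B3LYP-D3(BJ)/def2-SVP in the gas phase and the energies are given in electronic energy, unless something else is named; a barrier is counted from the separated molecules. For this saddle point the calculation gives a 22.9 kcal/mol barrier in electronic energy above the separated molecules at ωB97M-V/def2-TZVP//B3LYP-D3(BJ)/def2-SVP in the gas phase.

The path also has a minimum at its reactant end, and from there the same saddle point comes with a 28.2 kcal/mol barrier in electronic energy above the complex of the two partners at ωB97M-V/def2-TZVP//B3LYP-D3(BJ)/def2-SVP in the gas phase. How far apart do the two starting points lie? Counted from the complex of the two partners the barrier in electronic energy at B3LYP-D3(BJ)/def2-SVP in the gas phase is 7.1 kcal/mol higher than counted from the separated molecules. One caution: in a basis of this size each partner borrows the other's basis functions once the two are close, which lowers the complex and the transition state by a few kcal/mol against the separated molecules (basis-set superposition).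

The next question is how the figure moves with the method used for the energy. The structures stay as they are, and only the method that prices them changes. On the geometries optimised at B3LYP-D3(BJ)/def2-SVP, the saddle point's and those of the minima on both sides, the barrier in electronic energy above the separated molecules in the gas phase comes to 17.2 kcal/mol at B3LYP-D3(BJ)/def2-SVP, 20.0 kcal/mol at B3LYP-D3(BJ)/def2-TZVP, 15.1 kcal/mol at PBE0-D3(BJ)/def2-SVP and 22.9 kcal/mol at ωB97M-V/def2-TZVP. Now take the method that made the geometries as the reference. In electronic energy in the gas phase, the change from B3LYP-D3(BJ)/def2-SVP to B3LYP-D3(BJ)/def2-TZVP//B3LYP-D3(BJ)/def2-SVP raises the barrier, counted from the separated molecules, by 2.8 kcal/mol. In electronic energy in the gas phase, the change from B3LYP-D3(BJ)/def2-SVP to PBE0-D3(BJ)/def2-SVP//B3LYP-D3(BJ)/def2-SVP lowers the barrier, counted from the separated molecules, by 2.1 kcal/mol.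

What remains is where the step leads. The step comes with a reaction energy in electronic energy between the minima at the two ends of the path at B3LYP-D3(BJ)/def2-SVP in the gas phase that comes to -21.9 kcal/mol. The same path has a reaction energy in electronic energy between the minima at the two ends of the path at ωB97M-V/def2-TZVP//B3LYP-D3(BJ)/def2-SVP in the gas phase that comes to -24.3 kcal/mol.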